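Let us put the reaction on the board, with the trifluoromethyl member drawn: `C[N+:6](=[CH2:7])[N-:1]C(=O)C(F)(F)F.C1COC([C:2]#[CH:4])O1>>C[N:6]1[CH2:7][C:2](C2OCCO2)=[CH:4][N:1]1C(=O)C(F)(F)F`. N1 carries a trifluoroacetyl cap. C7 is a methylene end bonded to N6, and N6 bears a methyl group. On the alkyne, C2 carries the cyclic acetal and C4 carries only its hydrogen. Two bonds form, C7-C2 and N1-C4. The product as drawn holds a five-membered ring with both nitrogens in it.

In the methoxy member the partner is `[CH2:7]=[N+:6](C)[N-:1]C(=O)OC`: a methoxy group takes the place of the trifluoromethyl group on the carbonyl carbon. The changed group sits on the atom next to N1, one atom removed from a reacting atom. The alkyne `C#CC1OCCO1` is the same in both.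

The forecaster reasoned that the methoxy oxygen would feed electrons into the carbonyl and leave N1 fairly nucleophilic. It expected the three fluorines to make the carbonyl a much stronger acceptor and drain the charge on N1 into it. The forecaster argued that the dipole's donation into the alkyne would control the step and that the trifluoroacetyl cap would weaken that donation. It expected more energy to be spent bending N1 and the dipole out of conjugation with that cap. The forecaster concluded that the methoxy member would have the lower barrier, and it guessed how wide the gap would be.

Unless the sentence names something else, read every energy as electronic energy at ωB97M-V/def2-TZVP on geometries from B3LYP-D3(BJ)/def2-SVP in the gas phase and every barrier as measured from the complex of the two partners. As for the order of the members, the blind forecast that the methoxy member would have the lower barrier holds: the barrier in electronic energy above the complex of the two partners at ωB97M-V/def2-TZVP//B3LYP-D3(BJ)/def2-SVP in the gas phase for the methoxy member, 10.9 kcal/mol, is lower than that for the trifluoromethyl member, 13.6 kcal/mol. The barrier in electronic energy above the complex of the two partners at ωB97M-V/def2-TZVP//B3LYP-D3(BJ)/def2-SVP in the gas phase of the trifluoromethyl member lies 2.7 kcal/mol above that of the methoxy member. The blind forecast of 2.0 kcal/mol for the gap by which the methoxy member would lie below the other, both barriers taken in electronic energy above the complex of the two partners at ωB97M-V/def2-TZVP//B3LYP-D3(BJ)/def2-SVP in the gas phase, came out 0.7 kcal/mol too small, which counts as a hit.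

Now we look at each transition state in turn. The bond orders are of Wiberg's kind, in the IAO basis, at B3LYP-D3(BJ)/def2-SVP. The cap stands beside N1. The next bond to ask about is N1-C4. The two members are about the same in the mean share of their change in bond order that the two forming bonds have made and the share of its change in bond order that N1-C4 has made, all at the transition state.

Then we turn to C7-C2, the new bond at the methylene end. The share of its change in bond order that C7-C2 has made at the transition state of the methoxy member, 25%, is smaller than that at the transition state of the trifluoromethyl member, 31%. At the transition state of the methoxy member, C7-C2 and N1-C4 are about equally far along.

How evenly do the two bonds change? The synchronicity at the transition state of the methoxy member, 0.96, is larger than that at the transition state of the trifluoromethyl member, 0.84. And where on the path do the two saddle points stand? The transition state is early in both members.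

Where does the step end? The reaction energy in electronic energy between the minima at the two ends of the path at ωB97M-V/def2-TZVP//B3LYP-D3(BJ)/def2-SVP in the gas phase for the trifluoromethyl member, -57.8 kcal/mol, is higher than that for the methoxy member, -63.5 kcal/mol.

How far does the effect hang on the method? The trifluoromethyl member has a barrier of 10.6 kcal/mol in electronic energy above the complex of the two partners at B3LYP-D3(BJ)/def2-SVP in the gas phase for the trifluoromethyl member. The methoxy member has a barrier of 8.2 kcal/mol in electronic energy above the complex of the two partners at B3LYP-D3(BJ)/def2-SVP in the gas phase for the methoxy member.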